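`C=CC[N+:3](=[CH2:2])[O-:8].C[C:7]1=[CH:4]C1`

In every member the nitrogen N3 stands between a methylene end, C2, and an oxygen, O8, and it carries one further group. The partner is always the same small ring alkene, `C[C:7]1=[CH:4]C1`, whose double bond joins C4, which bears a hydrogen, to C7, which bears the methyl group. For the allyl member the labelled reaction is `C=CC[N+:3](=[CH2:2])[O-:8].C[C:7]1=[CH:4]C1>>C=CC[N:3]1[CH2:2][C@@H:4]2C[C@:7]2(C)[O:8]1`. Two bonds form, C2-C4 and O8-C7, while C2-N3 and C4-C7 each drop to a single bond. The reacting atoms C2, N3, O8, C7 and C4 make up a ring of five atoms at the transition state. As drawn, the reactant has a positive formal charge on N3 and a negative one on O8, and both charges are gone in the product. There N3 is bonded to C2, O8 and the varied group. C7 is bonded to O8, C4, the methyl group and the ring methylene carbon, and the three-membered ring stays in place, fused to the new five-membered ring.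

The four nitrones are the allyl member `C=CC[N+:3](=[CH2:2])[O-:8]`, the phenyl member `[CH2:2]=[N+:3]([O-:8])c1ccccc1`, the cyclopropyl member `[CH2:2]=[N+:3]([O-:8])C1CC1` and the (methoxycarbonyl)methyl member `[CH2:2]=[N+:3]([O-:8])CC(=O)OC`. What differs sits on N3 alone, an atom that gains no new bond but is bonded to both C2 and O8. The structures fall into two pairs. In the allyl and (methoxycarbonyl)methyl members a methylene carbon stands on N3 and carries the remote unsaturated part, a carbon-carbon double bond in one and the ester group in the other. In the phenyl and cyclopropyl members a ring carbon is bonded directly to N3, in a six-membered ring in one and a three-membered ring in the other.

The forecaster expected that these groups would sort the barriers through the orbitals of the nitrone. The forecaster reasoned that the ester group of the (methoxycarbonyl)methyl member would pull on the nitrone by induction and lower its orbitals, and that this member would have the lowest barrier. The forecaster judged that the allyl group would be a plain reference case and come next. The forecaster argued that the cyclopropyl group would donate to the nitrogen and that its branching at N3 would put the barrier above that of the allyl member. The phenyl group should conjugate with the nitrone and stabilise the reactant. The forecaster reasoned that the nitrogen would pyramidalize at the transition state and break part of that conjugation, and that the phenyl member would have the highest barrier.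

The level is ωB97M-V/def2-TZVP//B3LYP-D3(BJ)/def2-SVP in the gas phase and the energies are given in electronic energy, unless something else is named; a barrier is counted from the separated molecules. The blind forecast that the barriers would rise in the order the (methoxycarbonyl)methyl member, the allyl member, the cyclopropyl member and the phenyl member does not hold: in rising order of the barrier in electronic energy above the separated molecules at ωB97M-V/def2-TZVP//B3LYP-D3(BJ)/def2-SVP in the gas phase: the phenyl member, 3.2 kcal/mol; the (methoxycarbonyl)methyl member, 5.2 kcal/mol; the allyl member, 6.5 kcal/mol, and the cyclopropyl member, 6.9 kcal/mol, about the same. The computed barriers span a range of 3.7 kcal/mol between the lowest and the highest value of the barrier in electronic energy above the separated molecules at ωB97M-V/def2-TZVP//B3LYP-D3(BJ)/def2-SVP in the gas phase in the series.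

Now the reaction energy. In rising order of the reaction energy in electronic energy between the separate, relaxed molecules of the two sides at ωB97M-V/def2-TZVP//B3LYP-D3(BJ)/def2-SVP in the gas phase: the phenyl member, -62.7 kcal/mol; the (methoxycarbonyl)methyl member, -61.2 kcal/mol; the allyl member, -59.4 kcal/mol, and the cyclopropyl member, -58.8 kcal/mol, about the same. Does the reaction energy go along with the barrier here?

Among the four members, in every pair that differs in both, the lower barrier in electronic energy above the separated molecules at ωB97M-V/def2-TZVP//B3LYP-D3(BJ)/def2-SVP in the gas phase goes with the lower reaction energy between the separate, relaxed molecules of the two sides.

Next come the two forming bonds at the saddle points. The optimised structures give a C2-C4 distance of 2.34 Å at the transition state of the phenyl member and a C2-C4 distance of 2.28 Å at the transition state of the (methoxycarbonyl)methyl member. The remaining two members have a C2-C4 distance of 2.25 Å at the transition state of the allyl member and a C2-C4 distance of 2.23 Å at the transition state of the cyclopropyl member. Does this distance go along with the barrier?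

Among the four members, in every pair that differs in both, the lower barrier in electronic energy above the separated molecules at ωB97M-V/def2-TZVP//B3LYP-D3(BJ)/def2-SVP in the gas phase goes with the longer C2-C4 distance at the transition state; in one further pair the barrier differs though that distance does not.

Now the partner bond, O8-C7. In rising order of the length of O8-C7 at the transition state: the allyl member, 2.24 Å, and the (methoxycarbonyl)methyl member, 2.25 Å, and the cyclopropyl member, 2.26 Å, about the same; the phenyl member, 2.33 Å.

How far have the forming bonds come at these saddle points? Bond orders are Wiberg bond orders in the IAO basis, at B3LYP-D3(BJ)/def2-SVP. The two forming bonds have made 28% of their change in bond order on average at the transition state of the allyl member, and the two forming bonds have made 22% of their change in bond order on average at the transition state of the phenyl member. The two forming bonds have made 29% of their change in bond order on average at the transition state of the cyclopropyl member, and the two forming bonds have made 27% of their change in bond order on average at the transition state of the (methoxycarbonyl)methyl member. The transition state is early in all four members. How evenly do the two bonds change? The calculation assigns a synchronicity of 0.90 at the transition state of the allyl member, a synchronicity of 0.88 at the transition state of the phenyl member and a synchronicity of 0.88 at the transition state of the cyclopropyl member. For the remaining member it assigns a synchronicity of 0.91 at the transition state of the (methoxycarbonyl)methyl member, and C2-C4 and O8-C7 are about equally far along at the transition state of the (methoxycarbonyl)methyl member.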